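`[F:1][C:8][F:2].CC(C)(c1cccc(F)c1)[C:3]#[CH:9]>>CC(C)(c1cccc(F)c1)[C:3]1=[CH:9][C@@:8]1([F:1])[F:2]`

`[F:1][C:8][F:2].CC(C)(c1cccc(C#N)c1)[C:3]#[CH:9]>>CC(C)(c1cccc(C#N)c1)[C:3]1=[CH:9][C@@:8]1([F:1])[F:2]`

As drawn, from left to right, either reaction is an addition of a singlet carbene to an alkyne (a cyclopropene forms).

In the 3-fluorophenyl member and the 3-cyanophenyl member alike, one partner is difluorocarbene, whose carbon C8 carries the two fluorine atoms F1 and F2 and nothing else. The other partner in each is a terminal alkyne: C9 is the terminal carbon and bears the hydrogen, while C3 is the internal carbon, triply bonded to C9. C3 is attached to a quaternary carbon that also bears two methyl groups and a benzene ring. The changes at the reacting atoms are the same in both members. Two bonds form, C8-C9 and C8-C3, and no bond is drawn as breaking. C9-C3, a triple bond on the left of the arrow, is a double bond on the right. F1 and F2 stay on C8. The one group that differs is the ring substituent: a fluorine atom in the 3-fluorophenyl member, a cyano group in the 3-cyanophenyl member. It stands on the ring at the position meta to the quaternary carbon, on an atom that takes no part in the bond changes. The path from C3 to that ring position runs through the quaternary carbon and then through two ring carbons. Each product is a three-membered ring with one double bond, a cyclopropene. Its ring atoms are C3, C9 and C8, and the quaternary carbon with its benzene ring remains on C3.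

Either member's barrier starts from the separated molecules; no structure is optimised anew for either level: the geometries are those of B3LYP-D3(BJ)/def2-SVP; all barriers here are electronic energies in the gas phase; no lower barrier is named where the two lie within 1.0 kcal/mol.

At B3LYP/def2-SVP one finds a barrier of 10.1 kcal/mol for the 3-fluorophenyl member and of 8.7 kcal/mol for the 3-cyanophenyl member, a gap of 1.4 kcal/mol with the 3-cyanophenyl member as the lower.

At B3LYP-D3(BJ)/def2-SVP the barrier is 5.7 kcal/mol for the 3-fluorophenyl member and 3.8 kcal/mol for the 3-cyanophenyl member; the gap is 1.9 kcal/mol, and the lower barrier is the 3-cyanophenyl member's.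

Going from B3LYP/def2-SVP to B3LYP-D3(BJ)/def2-SVP, the barrier of the 3-fluorophenyl member moves by -4.4 kcal/mol, that of the 3-cyanophenyl member by -4.9 kcal/mol; taken as the 3-cyanophenyl member's barrier less the 3-fluorophenyl member's, the gap is -1.4 kcal/mol at B3LYP/def2-SVP and -1.9 kcal/mol at B3LYP-D3(BJ)/def2-SVP, a move of 0.5 kcal/mol.

Across 44 counted pairs of 32 reactions in this class, a gap moves by 0.5 kcal/mol in the median where a barrier moves by 4.4 kcal/mol (sizes alone), and by 0.8 kcal/mol or less in eight pairs of ten; 12 of the pairs have a gap that is called at B3LYP/def2-SVP: at B3LYP-D3(BJ)/def2-SVP the order is kept in 10 of these, turned round in none and too close to call in 2; this pair is among those counted.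

Where a further pair of the class comes in, the estimate of the gap at B3LYP-D3(BJ)/def2-SVP is the gap at B3LYP/def2-SVP, to within 0.8 kcal/mol in eight cases of ten; a barrier by itself moves by 4.4 kcal/mol in the median, at least twice as far as a gap (0.5 kcal/mol); how true either level is lies outside these numbers.

The gap of this pair moves by 0.5 kcal/mol, which lies within the 0.8 kcal/mol of eight in ten; the order of the two holds, with the 3-cyanophenyl member the lower at B3LYP/def2-SVP as at B3LYP-D3(BJ)/def2-SVP.

How often such an estimate holds was counted on some computed cases of the class; for further cases it may hold less often.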